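The groups at the reacting atoms can be read off the drawn reaction, `FC(F)[C:4]#[N+:9][S-:3].CO/[CH:8]=[CH:5]/C=O>>CO[C@H:8]1[C:4](C(F)F)=[N:9][S:3][C@@H:5]1C=O`: a difluoromethyl group sits on C4, a methoxy group on C8 and a formyl group on C5, while N9 stands between C4 and S3 and bears no further group. The step drawn here, read from left to right, is a 1,3-dipolar cycloaddition of a nitrile sulfide to an alkene. One partner, `FC(F)[C:4]#[N+:9][S-:3]`, is the nitrile sulfide: an open chain of three atoms in which C4 is joined to N9 by a triple bond and N9 is joined to S3 by a single bond. As drawn, N9 has a formal positive charge and S3 a formal negative charge. The carbon of the difluoromethyl group, bonded directly to C4, carries two fluorine atoms and one hydrogen. The other partner, `CO/[CH:8]=[CH:5]/C=O`, is the alkene, with the double bond C8-C5. Each of these two carbons bears one hydrogen. The methoxy oxygen is bonded directly to C8, and the carbonyl carbon of the formyl group is bonded directly to C5.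

The two ends of the chain, C4 and S3, are the atoms that meet the alkene. Two bonds form: C4-C8 joins the carbon bearing the difluoromethyl group to the carbon bearing the methoxy group, and S3-C5 joins the sulfur to the carbon bearing the formyl group. C8-C5 drops to a single bond. C4-N9, drawn triple in the reactant, is drawn double in the product, and the nitrogen-sulfur link is drawn single on both sides. No atom pair loses its connection, and the formal charges of the chain are gone from the drawn product. The product, `CO[C@H:8]1[C:4](C(F)F)=[N:9][S:3][C@@H:5]1C=O`, holds every atom of both partners and has one five-membered ring, which runs from C8 through C4, N9, S3 and C5 and back to C8. In this ring C4 keeps the difluoromethyl group and is doubly bonded to N9. C8 carries the methoxy group and one hydrogen, C5 carries the formyl group and one hydrogen, and both are drawn as stereocentres. How far a bond has come means the share that it has made of its change in Wiberg bond order between the path's two ends; energies are electronic, at B3LYP-D3(BJ)/def2-SVP, in the gas phase, counted from the complex of the two partners. 11.4 kcal/mol up to the saddle point, -29.6 kcal/mol from end to end of the path. The saddle point in numbers: C4-C8 2.08 Å (bond order 0.36) and S3-C5 2.82 Å (bond order 0.21). On the mean the two forming bonds have come 30% of their way at the saddle point; the 410 steps of its class computed alike show a median of 27%, eight of ten between 22% and 32%: this step lies inside that span. Of these steps the half with a reaction energy of -33.6 kcal/mol or under has its saddle points at a median of 26%, the other half at 29%: in this class the bonds have come less far at the saddle points of the more downhill steps; this step is of the less downhill half. Beside two other classes computed alike, from the most downhill on, each with its median reaction energy and the median of how far the bonds have come at its saddle points: this step's own class, 410 steps: -33.6 kcal/mol, 27%; 165 steps of the kind a hetero-Diels-Alder reaction of a heterodiene with an alkene: -29.0 kcal/mol, 35%; 46 steps of the kind a 1,3-shift of a silyl group from nitrogen to oxygen: +9.2 kcal/mol, 51%. In this step's class the bonds have come within 5 points of the class's median in eight of ten or more of the steps: so much to allow for on a next step of the class; less far the more downhill that next step is. This step's reaction energy is better taken from ωB97M-V/def2-TZVP, which on the same geometries gives -41.5 kcal/mol. At ωB97M-V/def2-TZVP the median reaction energy for this step's class would be about -44 kcal/mol in place of -33.6 kcal/mol.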